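What the forecaster could see: the two structures, the bonds that change, the level, the medium and what was being asked. What it could not see: any number of the calculation. So begin where it began, with the drawing, and read the labels off slowly.

The step as drawn: `c1ccc([N-:6][N+:9]#[CH:2])cc1.C1CC1[CH:1]=[CH2:4]>>c1ccc([N:6]2[N:9]=[CH:2][C@H:1](C3CC3)[CH2:4]2)cc1`. The step drawn here, read from left to right, is a 1,3-dipolar cycloaddition of a nitrile imine to an alkene. Partner A is `[CH:2]#[N+:9][N-:6]c1ccccc1`, which bears C2, N6 and N9, and partner B is `[CH2:4]=[CH:1]C1CC1`, which bears C1 and C4. In partner A the chain runs from C2 through N9 to N6, and the phenyl ring is bonded to N6. C2 carries one hydrogen. In partner B the cyclopropyl group is bonded to C1, and C4 is the terminal methylene end of the double bond. C2-C1 and N6-C4 are the two new bonds, and they close a five-membered ring of N6, N9, C2, C1 and C4. C1-C4 drops to a single bond. C2-N9 is drawn triple on the left and double on the right. In the product C1 is a stereocentre that still carries the cyclopropyl group, and N6 still carries the phenyl ring.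

The forecaster reasoned that the linear dipole would have to bend on the way up. The forecaster judged the alkene to be unactivated, and it reasoned that this would add to the barrier. The nitrile imine should be a reactive dipole, and that should pull the barrier the other way. The forecaster expected a strongly exothermic step, and it reasoned that such a step would pass an early transition state with long forming bonds. The cyclopropyl group at the end where C2 arrives should make the two forming bonds unequal. The forecaster expected C2-C1 to be the shorter one, with N6-C4 the longer.

Now the saddle point itself. The optimised structure has a single imaginary frequency of 352i cm-1, and the path runs in one stage. Along that mode, C2-C1 makes up 77% of the stretching of the two forming bonds in the imaginary mode, and N6-C4 makes up 23% of the stretching of the two forming bonds in the imaginary mode.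

Start at the carbon end of the dipole: the computed geometry has C2-C1 at 2.30 Å at the transition state, on the way to C2-C1 at 1.52 Å at the product end of the path. The blind forecast of 2.20 Å for C2-C1 at the transition state came out 0.10 Å too short, which counts as a hit. Next the nitrogen end, where the saddle point has N6-C4 at 2.45 Å and the finished ring has N6-C4 at 1.47 Å at the product end of the path. The blind forecast of 2.35 Å for N6-C4 at the transition state came out 0.10 Å too short, which counts as a hit.

One definition before going further: by bond order is meant the Wiberg bond order in the IAO basis, by charge the IAO charge, at B3LYP-D3(BJ)/def2-SVP. Inside the partners the values are a C2-N9 bond order of 2.13 at the transition state, a C1-C4 bond order of 1.67 and an N9-N6 bond order of 1.41. For the forming bonds the calculation has a C2-C1 bond order of 0.26 beside an N6-C4 bond order of 0.20. C2-C1 has made 26% of its change in bond order, and N6-C4 has made 20% of its change in bond order. On average the two forming bonds stand at 23% of their change in bond order. The pair carries a synchronicity of 0.88 at the transition state. As for where the saddle point falls on the path, the blind forecast that the transition state would be early holds: the saddle point is early.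

What remains is energy. What follows is electronic energy at ωB97M-V/def2-TZVP on geometries from B3LYP-D3(BJ)/def2-SVP in the gas phase, with each barrier counted from the complex of the two partners, wherever nothing else is named. Distorting the partners into their saddle-point shapes comes at a price: the electronic distortion energy of partner A at B3LYP-D3(BJ)/def2-SVP in the gas phase, 11.4 kcal/mol, is larger than that of partner B, 3.9 kcal/mol. Against that stands an electronic interaction energy of -10.4 kcal/mol between the two distorted partners at the transition state at B3LYP-D3(BJ)/def2-SVP in the gas phase. On the frontier orbitals, the gap from the HOMO of partner B to the LUMO of partner A at B3LYP-D3(BJ)/def2-SVP, 5.1 eV, is smaller than the gap from the HOMO of partner A to the LUMO of partner B at B3LYP-D3(BJ)/def2-SVP, 6.3 eV. The partners carry a net charge of -0.01 e on partner A at the transition state and a net charge of 0.01 e on partner B at the transition state.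

Last, the height of the climb. With the saddle point and the minima on both sides kept as optimised at B3LYP-D3(BJ)/def2-SVP, the barrier in electronic energy above the complex of the two partners in the gas phase comes to 10.6 kcal/mol at B3LYP-D3(BJ)/def2-SVP, 14.0 kcal/mol at M06-2X/def2-TZVP, 9.6 kcal/mol at PBE0-D3(BJ)/def2-SVP, 13.1 kcal/mol at ωB97X-D/def2-SVP and 12.8 kcal/mol at ωB97M-V/def2-TZVP. The blind forecast of 13.0 kcal/mol for the barrier in electronic energy above the complex of the two partners at ωB97M-V/def2-TZVP//B3LYP-D3(BJ)/def2-SVP in the gas phase came out 0.2 kcal/mol too high, which counts as a hit.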